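Here is what sits on and next to the reacting atoms, as drawn: `C[B:4](C)[CH2:2]/[CH:3]=[CH:7]\c1cccc(C#N)c1>>C[B:4](C)[C@@H:7](c1cccc(C#N)c1)[CH:3]=[CH2:2]`. As drawn, from left to right, this step is a 1,3-borotropic shift of an allylboron compound. On the left-hand side, the boron atom B4 carries two methyl groups and a methylene carbon, C2. Those three bonds are all that boron has, and the molecule carries no formal charge. C2 bears two hydrogens and is joined to C3, an alkene carbon with one hydrogen. C3 is double-bonded to C7, which has one hydrogen and an aryl group: a benzene ring with a cyano group at the meta position relative to C7. The double bond is drawn cis, with C2 and the aryl ring on the same side of C3-C7. The reacting atoms are boron and the chain of three carbons C2, C3 and C7, and four bonds among them change in the step. B4-C7 forms and B4-C2 breaks: boron trades one end of the chain for the other. C2-C3 rises to a double bond, and C3-C7 drops to a single bond. The two methyl groups remain on boron, and the aryl group remains on C7. In the product, C7 is a stereocentre, drawn with one configuration, and bears boron, the aryl group, a hydrogen and C3, while C2 and C3 make up a terminal vinyl group. Gas phase, electronic energies, barriers from the reactant at its lowest located minimum; the geometries come from B3LYP-D3(BJ)/def2-SVP. At B3LYP-D3(BJ)/def2-SVP this step's barrier is 17.0 kcal/mol, at B3LYP-D3(BJ)/def2-TZVP 18.7 kcal/mol: a move by +1.7 kcal/mol. The 47 steps of its class computed alike show +2.2 kcal/mol in the median for that change, eight of ten between +1.4 kcal/mol and +2.6 kcal/mol: this step lies inside that span. Add the class's median to a barrier at B3LYP-D3(BJ)/def2-SVP: in eight of ten or more of these steps the sum lay within 0.8 kcal/mol of the barrier at B3LYP-D3(BJ)/def2-TZVP; on a next step of the class allow for as much. This step's own sum, 19.2 kcal/mol, misses its barrier at B3LYP-D3(BJ)/def2-TZVP by 0.5 kcal/mol: within the allowance.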